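`[Rh+:4]<-1<-2<-3<-4(<-[c]5([c-]4(C)[c]1(C)[c]2(C)[c]53C)C)([N:6](C(c1[cH:1]c(no1)-c1ccccc1C)=O)OC)[O:3]C(C)=[O:2]`

A: On both sides of this step N6 stays on Rh4 with its methoxy group and its amide carbonyl, and the isoxazole ring keeps its methylphenyl group. Here is the step: `[Rh+:4]<-1<-2<-3<-4(<-[c]5([c-]4(C)[c]1(C)[c]2(C)[c]53C)C)([N:6](C(c1[cH:1]c(no1)-c1ccccc1C)=O)OC)[O:3]C(C)=[O:2]>>[Rh+:4]<-1<-2<-3<-45(<-[c-]6([c]4([c]3(C)[c]1(C)[c]62C)C)C)([N:6](C(=O)c1[c:1]5c(-c2c(C)cccc2)no1)OC)<-[O:3]=C(C)[OH:2]`

B: What happens here is a carbon-hydrogen cleavage at rhodium in which a bound carboxylate takes the hydrogen. In the starting complex Rh4 holds pentamethylcyclopentadienyl and acetate. The origin of both geometries and energies is a neural network potential named OrbMol v2.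

A: Where on the substrate does the metal go?

B: To C1, the ring carbon that carries a hydrogen. It sits between the ring carbon holding the amide and the ring carbon holding the methylphenyl group.

A: Which atoms move?

B: In the drawing Rh4-C1 and H1-O2 form while C1-H1 breaks. At the start O3 is the acetate oxygen on Rh4, and O2 is the free oxygen, double-bonded to the acetate carbon. At the end O3 carries that double bond and still sits on Rh4, as the acid, while O2 carries the former H1. A new ring runs through Rh4, N6, the amide carbon, the isoxazole carbon and C1.

A: Does C1 stand apart from the metal at the start?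

B: It is not drawn, but at the start C1 is in contact with Rh4.

A: And the overall charge?

B: The charges drawn on the metal and on its ring cancel, and the complex is neutral.

A: Then walk me through the shape.

B: Rh4-C1 is 2.52 Å at the outset, 2.19 Å at the top and 2.04 Å at the finish. At the outset C1-H1 is 1.08 Å, at the top 1.37 Å. H1-O2 is 1.25 Å at the top and 0.99 Å at the finish.

A: How does the acetate oxygen on the metal behave?

B: Rh4-O3 moves from 2.08 Å through 2.13 Å at the top to 2.20 Å.

A: How straight is the path of H1 between C1 and O2?

B: The angle C1-H1-O2 measures 174° at the top.

A: And the angles at the metal?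

B: At the top the angle N6-Rh4-C1 is 77°, at the finish 77°. At the top the angle O3-Rh4-C1 comes to 97°.

A: Now the energies.

B: OrbMol v2 was fitted to ωB97M-V/def2-TZVPD, and a small network trained at that level on like steps corrected its electronic energies. Zero-point energy is missing from the electronic energies, and a hydrogen moves in this step. Values are gas-phase electronic energy, measured from the starting minimum. The step takes a climb of 13.4 kcal/mol to the saddle point. The path was traced from a single initial conformer.

A: Which form serves as the zero?

B: The barrier is counted from the form with one free carboxylate arm, not from the chelate.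

A: And the end of the step?

B: The end lies 3.4 kcal/mol above the start, which leaves a barrier that comes to 10.0 kcal/mol for the way back.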